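What could the forecaster see, and what was hidden from it? It saw the drawn reactant `C[C-:6](C)[N+:8]([C:7](N)=O)=[CH2:3]` and the drawn product `C[C:6](C)([C:7](N)=O)[N:8]=[CH2:3]`, the list of bonds that change, and the method to be used. It saw no energy, no length, no bond order.

The drawings alone already say a good deal. In the reactant, C6 bears a formal negative charge and two methyl groups, and it is bonded to N8. N8 bears the formal positive charge, is doubly bonded to the methylene carbon C3 and carries C7, the carbonyl carbon of the carbamoyl group. In the product both formal charges are gone, and C7 stands on C6. So C6-C7 forms and C7-N8 breaks, and the carbamoyl group moves from one atom to its neighbour. At the transition state C6, C7 and N8 make up a three-membered ring, with C3 outside it.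

What did the forecaster make of this? The forecaster pictured the anionic carbon attacking the carbonyl carbon across the bond that joins C6 to N8. It reasoned that the attacking carbon should be a strong nucleophile and that a carbonyl carbon attached to a cationic nitrogen should accept it readily. The approach was therefore expected to cost only a small amount of energy. The forecaster thought that the triangle and some loss of conjugation in the amide would add to the cost, but it expected the driving force to keep the barrier small. The forecaster argued that a dipolar, high-lying reactant and a neutral, stabilised product should place the transition state early. On the way to that point the new bond should still be long, and the breaking bond should be stretched only a short way from its usual length.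

Which question has to be settled at the start? Geometry, the ground on which everything else stands. How far apart are C6 and C7 at the saddle point? The optimised structure has C6-C7 at 1.95 Å at the transition state. On that distance, the forecast of 1.98 Å for C6-C7 came out 0.03 Å too long, which counts as a hit. For scale, the finished bond appears as C6-C7 at 1.56 Å at the product end of the path.

And the bond that has to go? It starts as C7-N8 at 1.48 Å at the reactant end of the path. The saddle point shows C7-N8 at 1.58 Å at the transition state. The forecast of 1.60 Å for C7-N8 came out 0.02 Å too long, which counts as a hit.

Lengths say where the atoms are; how much bonding lies between them is a separate matter and needs a definition. Throughout, the charges are IAO charges and the bond orders are of Wiberg's kind, in the IAO basis, at B3LYP-D3(BJ)/def2-SVP. Within the triangle the analysis finds a C6-C7 bond order of 0.37 at the transition state and a C7-N8 bond order of 0.68. How much of the whole change is that? For the new bond, C6-C7 has covered 41% of the way to its product bond order. For the old one, C7-N8 has covered 23% of the way to its product bond order. Averaged, the two forming and breaking bonds have made 32% of their change in bond order on average. As to where the saddle point lies along the way, the blind forecast that the transition state would be early holds: the transition state is early.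

Does charge move while the group shifts? At the carbonyl carbon the calculation finds a charge of 0.51 e on C7 at the reactant end of the path and a charge of 0.47 e on C7 at the transition state. Nitrogen carries a charge of -0.01 e on N8 at the reactant end of the path and a charge of -0.12 e on N8 at the transition state.

What remains is the energy, and a number of that kind means nothing until its convention is fixed: the level is ωB97M-V/def2-TZVP//B3LYP-D3(BJ)/def2-SVP in the gas phase and the energies are given in electronic energy, unless something else is named; a barrier is counted from the minimum at the reactant end of the path. What separates the two ends? The computed answer is a reaction energy of -39.6 kcal/mol in electronic energy between the minima at the two ends of the path at ωB97M-V/def2-TZVP//B3LYP-D3(BJ)/def2-SVP in the gas phase. How high is the point between them? The shift of the carbamoyl group has a barrier of 30.0 kcal/mol in electronic energy above the minimum at the reactant end of the path at ωB97M-V/def2-TZVP//B3LYP-D3(BJ)/def2-SVP in the gas phase. Set against that value, the blind forecast of 12.0 kcal/mol for the barrier in electronic energy above the minimum at the reactant end of the path at ωB97M-V/def2-TZVP//B3LYP-D3(BJ)/def2-SVP in the gas phase came out 18.0 kcal/mol too low.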